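Student: When someone quotes "the barrier" for `n1c2ccn(Cc3ccc[n:7]c3)cc-2nc1-c1ccccc1.[CH3:2][Br:4]>>c1n(Cc2ccc[n+:7]([CH3:2])c2)ccc2nc(nc-21)-c1ccccc1.[Br-:4]`, which number do they mean?

Tutor: Two bonds change: N7-C2 forms and C2-Br4 breaks. N7 is the nitrogen of the pyridine ring in the substrate, and a methylene group joins that ring to a nitrogen of the fused ring system bearing the phenyl group. C2 is the methyl carbon of the bromomethane. In the product, N7 carries the methyl group and a formal positive charge, and Br4 stands apart as bromide. In kind, the step is a halide displacement at carbon by the ring nitrogen of a pyridine-type heteroarene.

One saddle point lies between these two sides, and several correct numbers can be attached to it. Which kind of energy is being quoted? Where does the count begin? How high is the saddle point under each choice?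

Let us fix a convention: the scale is gas-phase electronic energy, from the isolated molecules, if nothing else is said. The neural network potential OrbMol v2 yielded the coordinates and energies. The calculation gives this step a barrier of 30.7 kcal/mol in electronic energy above the separated molecules. One initial conformer stands behind the barrier.

Now the kind of energy. The next number treats each vibration as something between a simple oscillator and a free rotor, and the softer the vibration, the closer to the rotor. With that treatment the step carries a barrier of 42.8 kcal/mol in free energy (Grimme's treatment of low modes, 1 atm and 298 K) above the isolated molecules. Set beside the electronic figure, the barrier counted from the isolated molecules goes up by 12.1 kcal/mol once free energy takes the place of electronic energy.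

Now the zero. Two molecules offer two candidates: the pair apart, or the pair gathered in one minimum. Taking the gathered pair as the reference, the computed step has a barrier of 37.4 kcal/mol in electronic energy above the two partners' complex. From the partners' complex the electronic barrier is 6.7 kcal/mol higher than from the separated molecules. The same saddle point also carries a barrier of 38.1 kcal/mol in free energy above the complex of both partners. The potential mimics ωB97M-V with def2-TZVPD.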